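Which bonds have to be made and broken in `C[c:2]1[cH:4][cH:1]c(=O)o[cH:9]1.c1ccc([C:3]#[CH:7])nc1>>C[C:2]1=[CH:4][C@H:1]2C(=O)O[C@@H:9]1[CH:7]=[C:3]2c1ccccn1`?

As drawn, from left to right, this step is a Diels-Alder reaction of a 2-pyrone with an alkyne.

Two new bonds have to form, C1-C3 and C9-C7. No bond breaks as drawn. Let us take the molecules in turn.

On the left stands the pyrone, a six-membered ring of five carbons and one oxygen, with a carbonyl group on the carbon beside that oxygen. The other neighbour of the ring oxygen is C9, which bears a hydrogen and is double-bonded to C2. C2 carries the methyl group and is joined to C4. C4 bears a hydrogen and is double-bonded to C1, which also bears a hydrogen and is bonded to the carbonyl carbon.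

Its partner is the alkyne, with the triple bond C3-C7. C3 is attached to a pyridine ring, at the ring carbon next to the nitrogen, and C7 is the end carbon, with one hydrogen.

On the right stands a single bicyclic product. C3, with its pyridine ring, is bonded to C1, the atom next to the carbonyl carbon, and C7 is bonded to C9, the atom next to the ring oxygen. C1-C4 drops to a single bond, and C2-C9 drops to a single bond. C4-C2 rises to a double bond, and C3-C7 drops to a double bond. C1 and C9 are now linked by three bridges of two atoms each: C4 and C2, C3 and C7, and the carbonyl carbon with the ring oxygen.

By reaction energy is meant the difference between the separate, relaxed molecules of the two sides; the geometries come from B3LYP-D3(BJ)/def2-SVP and stay the same at both levels; the comparison is of electronic energies in the gas phase. The reaction energy of this step is -42.7 kcal/mol at B3LYP-D3(BJ)/def2-SVP, -35.4 kcal/mol at B3LYP-D3(BJ)/def2-TZVP: a shift of +7.3 kcal/mol. Within the class, over 389 counted steps, the shift has a median of +7.0 kcal/mol, eight of ten from +6.3 kcal/mol to +8.0 kcal/mol; this step, one of those counted, lies inside that span. For a further step in this class, the reaction energy at B3LYP-D3(BJ)/def2-TZVP is estimated as the one at B3LYP-D3(BJ)/def2-SVP plus 7.0 kcal/mol, give or take 1.0 kcal/mol (how far that span reaches from its median); what the margin covers is the shift's spread among the counted steps, not the error of either level. This step by the rule: -42.7 kcal/mol plus 7.0 kcal/mol comes to -35.7 kcal/mol, against -35.4 kcal/mol at B3LYP-D3(BJ)/def2-TZVP; the two values lie 0.3 kcal/mol apart, inside the margin. B3LYP-D3(BJ)/def2-TZVP puts this step's reaction energy too high: on the same geometries ωB97M-V/def2-TZVP gives -44.0 kcal/mol.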